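Read as drawn, the azide `COC(=O)C[N:6]=[N+:4]=[N-:8]` carries a methylene group on N6, and that methylene bears the ester group. The alkene `C/[CH:7]=[CH:3]/C` has one methyl group and one hydrogen on each of C3 and C7, with the two methyl groups drawn trans. The whole change is drawn as `COC(=O)C[N:6]=[N+:4]=[N-:8].C/[CH:7]=[CH:3]/C>>COC(=O)C[N:6]1[N:4]=[N:8][C@H:3](C)[C@H:7]1C`. Two bonds form, N6-C7 and N8-C3, and the product holds a five-membered ring of N6, N4, N8, C3 and C7. As drawn, from left to right, this step is a 1,3-dipolar cycloaddition of an azide to an alkene.

From the structures one would expect little help from the groups on the reacting atoms. The forecaster reasoned that the ester group would exert only a weak inductive pull across the saturated carbon. The forecaster argued that both alkene carbons must rehybridize and that both methyl groups must swing out of the plane. It thought that neither frontier orbital gap would be small. The barrier should therefore get no help from either partner. For the overall energy, the forecaster expected a clearly exothermic step. It reasoned that two sigma bonds would replace two pi bonds. It expected eclipsing methyl groups and the weak nitrogen-nitrogen single bond of the ring to offset part of that gain, but it was mistaken about the methyl groups, which are trans and do not eclipse each other.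

Throughout what comes next, unless something else is named, barriers are counted from the separated molecules and given in electronic energy, in the gas phase, at ωB97M-V/def2-TZVP//B3LYP-D3(BJ)/def2-SVP. The calculation places the saddle point at a 20.3 kcal/mol barrier above the separated molecules, in electronic energy at ωB97M-V/def2-TZVP//B3LYP-D3(BJ)/def2-SVP in the gas phase. The blind forecast of 23.0 kcal/mol for the barrier in electronic energy above the separated molecules at ωB97M-V/def2-TZVP//B3LYP-D3(BJ)/def2-SVP in the gas phase lies 2.7 kcal/mol over the calculated value.

The same saddle point can be quoted in other kinds of energy. With zero-point energy included, it stands at a 21.6 kcal/mol barrier above the separated molecules, in electronic energy with zero-point energy at ωB97M-V/def2-TZVP//B3LYP-D3(BJ)/def2-SVP in the gas phase. The enthalpy counterpart is a 21.0 kcal/mol barrier above the separated molecules, in enthalpy at ωB97M-V/def2-TZVP//B3LYP-D3(BJ)/def2-SVP in the gas phase. In free energy, the harmonic treatment gives a 33.9 kcal/mol barrier above the separated molecules, in free energy (harmonic, 1 atm) at ωB97M-V/def2-TZVP//B3LYP-D3(BJ)/def2-SVP in the gas phase. The treatment of low modes after Grimme gives each vibration an entropy between that of a harmonic oscillator and that of a free rotor, closer to the rotor the softer the vibration, while zero-point energy and enthalpy stay harmonic. This treatment yields a 34.6 kcal/mol barrier above the separated molecules, in free energy (low modes after Grimme, 1 atm) at ωB97M-V/def2-TZVP//B3LYP-D3(BJ)/def2-SVP in the gas phase. Changing the standard state leads to a 32.0 kcal/mol barrier above the separated molecules, in free energy (harmonic, 1 M) at ωB97M-V/def2-TZVP//B3LYP-D3(BJ)/def2-SVP in the gas phase. The low-mode counterpart is a 32.7 kcal/mol barrier above the separated molecules, in free energy (low modes after Grimme, 1 M) at ωB97M-V/def2-TZVP//B3LYP-D3(BJ)/def2-SVP in the gas phase.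

The count can also begin at the complex that the two partners form. From that starting point the calculation has a 23.7 kcal/mol barrier above the complex of the two partners, in electronic energy at ωB97M-V/def2-TZVP//B3LYP-D3(BJ)/def2-SVP in the gas phase. Counted from the complex of the two partners the barrier in electronic energy at B3LYP-D3(BJ)/def2-SVP in the gas phase is 5.4 kcal/mol higher than counted from the separated molecules. Keep basis-set superposition in mind: with a double-zeta basis, partners that sit close use each other's basis functions, so the complex and the saddle point both come out a few kcal/mol too low relative to the separated molecules.

Now to where the step leads. The path ends with a -28.6 kcal/mol reaction energy between the minima at the two ends of the path, in electronic energy at ωB97M-V/def2-TZVP//B3LYP-D3(BJ)/def2-SVP in the gas phase. The geometry level gives a -24.0 kcal/mol reaction energy between the minima at the two ends of the path, in electronic energy at B3LYP-D3(BJ)/def2-SVP in the gas phase. The relaxed molecules give a -34.1 kcal/mol reaction energy between the separate, relaxed molecules of the two sides, in electronic energy at ωB97M-V/def2-TZVP//B3LYP-D3(BJ)/def2-SVP in the gas phase. The blind forecast of -21.0 kcal/mol for the reaction energy in electronic energy between the separate, relaxed molecules of the two sides at ωB97M-V/def2-TZVP//B3LYP-D3(BJ)/def2-SVP in the gas phase lies 13.1 kcal/mol over the calculated value.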